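`C[C:8]#[C:1]C.c1coc(O[BH:4]Oc2ccco2)c1`

What has to happen to C8-B4, C1-H4 and B4-H4 in `C[C:8]#[C:1]C.c1coc(O[BH:4]Oc2ccco2)c1>>C/[C:8](=[CH:1]\C)[B:4](Oc1ccco1)Oc1ccco1`, and how far does the barrier of this step depend on the kind of calculation?

As drawn, from left to right, this step is a hydroboration of an alkyne by a free monomeric borane, boron and hydrogen adding to one side over four centres.

Let us take the two molecules in turn. The alkyne `C[C:8]#[C:1]C` is a chain of four carbon atoms: C8 and C1 stand in the middle, joined by a triple bond, and each of them carries one methyl group. The two ends of that triple bond are alike as drawn, and the labels alone tell C8 from C1. The borane `c1coc(O[BH:4]Oc2ccco2)c1` has three substituents on B4: the hydrogen H4 and two oxygen atoms. Each of those oxygen atoms leads on to a furan ring, a five-membered ring with one ring oxygen, and is attached at the ring carbon next to that ring oxygen. Neither molecule carries a formal charge.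

Now the changes. C8-B4 forms and C1-H4 forms, while B4-H4 breaks. In the product `C/[CH:1]=[C:8](\C)[B:4](Oc1ccco1)Oc1ccco1`, the link between C8 and C1 is a double bond, with the two methyl groups on one side of it and B4 and H4 on the other.

The geometries come from B3LYP-D3(BJ)/def2-SVP; the barriers, electronic energies in the gas phase, count from the separated molecules. This step's barrier is 24.7 kcal/mol at B3LYP/def2-SVP and 16.6 kcal/mol at B3LYP-D3(BJ)/def2-SVP: it moves by -8.1 kcal/mol. Over 126 steps of the class, computed alike, that change has a median of -6.3 kcal/mol; its middle eight tenths run from -8.4 kcal/mol to -5.3 kcal/mol: this step lies inside that span. Take what B3LYP/def2-SVP gives for the barrier of a next step computed alike, add the class's median, and the result estimates the B3LYP-D3(BJ)/def2-SVP barrier within an allowance of 2.1 kcal/mol: the sum lay that near in eight of ten or more of the steps counted. Before anything is added, this step's two barriers stand 8.1 kcal/mol apart; the sum with the median, 18.4 kcal/mol, is 1.8 kcal/mol off, within the allowance. This step belongs to the 126 steps counted.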